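The question is which bonds change in this step, and what margin its class calls for on a further step. The groups at the reacting atoms can be read off `C(CC[CH:2]=[CH2:3])C/[CH:7]=[CH:8]/[CH:9]=[CH2:1]>>C1CC[C@H:2]2[C@H:7](C1)[CH:8]=[CH:9][CH2:1][CH2:3]2`: C2 and C7 each carry one hydrogen and one end of a chain of four methylene groups, while C1 and C3 are methylene ends with two hydrogens each.

The step drawn here, read from left to right, is an intramolecular Diels-Alder reaction.

On the left stands `[CH2:1]=[CH:9]/[CH:8]=[CH:7]/CCCC[CH:2]=[CH2:3]`, an open chain of ten carbons. Its diene runs C1, C9, C8, C7, with double bonds at C1-C9 and C8-C7, and the third double bond, C3-C2, lies at the other end of the methylene chain. Two bonds form: C1-C3 and C7-C2. C1-C9 drops to a single bond, C8-C7 drops to a single bond and C3-C2 drops to a single bond, while C9-C8 rises to a double bond. On the right stands `[CH:9]1=[CH:8][C@H:7]2CCCC[C@@H:2]2[CH2:3][CH2:1]1`, two six-membered rings that share the bond between C2 and C7. One ring consists of C2, C7 and the four methylene groups; the other consists of C2, C7, C8, C9, C1 and C3. The product is drawn with defined stereocentres at C2 and C7.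

The comparison is of electronic energies in the gas phase; the geometries come from B3LYP-D3(BJ)/def2-SVP and stay the same at both levels; reaction energies are differences between the reactant and the product, each at its lowest located minimum.

This step's reaction energy reads -36.2 kcal/mol at B3LYP/def2-SVP and -42.0 kcal/mol at B3LYP-D3(BJ)/def2-SVP; the shift is -5.8 kcal/mol.

Among the 360 steps counted for this class, the shift has its median at -5.7 kcal/mol; -7.7 kcal/mol to -2.5 kcal/mol holds eight of ten; this step, one of those counted, lies inside that span.

On a further step of the class, its reaction energy at B3LYP/def2-SVP less 5.7 kcal/mol stands for the one at B3LYP-D3(BJ)/def2-SVP, allowing 3.2 kcal/mol, that span's farthest reach from its median; the margin tells how well the one level can stand in for the other in this class, not how accurate either is.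

Applied to this step, the rule turns -36.2 kcal/mol into -41.9 kcal/mol (less 5.7 kcal/mol); the value computed at B3LYP-D3(BJ)/def2-SVP is -42.0 kcal/mol; the two values lie 0.1 kcal/mol apart, inside the margin.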